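In `C[Si](C)(C)[C@:6]1(C)[C:9](C)=[CH:1][C:7]1=O>>C[Si](C)(C)/[C:6](C)=[C:9](/C)[CH:1]=[C:7]=O` one bond has to be broken, C7-C6, and no two atoms that stand apart have to be joined. The other three changes fall on bonds that are already there. C7-C1 rises to a double bond, C9-C6 rises to a double bond, and C1-C9 drops to a single bond.

What does the reactant offer to this change? It is a four-membered carbon ring, and going round it one meets C6, C9, C1 and C7. C7 is the carbonyl carbon and is joined to both C1 and C6. C1 carries the one ring hydrogen and is double-bonded to C9, which bears a methyl group. C6 is the saturated ring atom: it carries a methyl group and a trimethylsilyl group, and it is a stereocentre as drawn.

What stands at the other end of the step? The ring is gone, and the same four carbons form an open chain, C6, C9, C1, C7, with C7 at its end. C7 now has double bonds to C1 and to oxygen, so the product is a ketene. C6 is double-bonded to C9 and has ceased to be a stereocentre. The drawn double bond places the two methyl groups on the same side, and the trimethylsilyl group stands across from the methyl group on C9.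

What stays untouched? The bond from C6 to silicon is present on both sides, and so is the double bond from C7 to oxygen. Nothing enters and nothing leaves, and neither structure bears a formal charge, so reactant and product are isomers and one molecule does all the work.

How high is the pass between these two structures?

Energies are electronic, at B3LYP-D3(BJ)/def2-SVP; the barrier is counted from the minimum at the reactant end of the path; each number in a solvent rests on single points at the gas-phase geometries and is set against the gas phase; 0.5 kcal/mol or less counts as about the same.

For the opening of this ring, the calculation gives a barrier of 22.3 kcal/mol in the gas phase.

In acetonitrile the conductor-like model raises the barrier by 1.9 kcal/mol and SMD raises it by 1.7 kcal/mol.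

In toluene the conductor-like model raises the barrier by 1.0 kcal/mol and SMD raises it by 0.8 kcal/mol.

In the conductor-like model the barrier comes out 0.9 kcal/mol higher in acetonitrile than in toluene.

By charge is meant the IAO charge.

The labelled atoms are the carbons C6, C9, C1 and C7 of the drawn reactant ring, and the bonds that change at them are C7-C6, C7-C1, C9-C6 and C1-C9.

At the transition state the labelled atoms bear 0.14 e more charge, signs aside, than at the reactant end of the path.

Take 100 steps computed alike whose labelled atoms bear over 0.10 e more charge, signs aside, at the transition state: acetonitrile in the conductor-like model lowers the barrier in 64 of them, leaves it about the same in 20 and raises it in 16; this step is among the 16 with the higher barrier; in SMD acetonitrile raises this step's barrier.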